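`C[CH:4]([C:9](=O)ON[CH:3]=[O:5])[NH2:1]`

Six atoms, C4, C9, C3, O5, H1 and N1, make up the ring in which the bonds change at the saddle point of `C[CH:4]([C:9](=O)ON[CH:3]=[O:5])[NH2:1]>>[H]/[N:1]=[CH:4]\C.O=[C:9]1ON[CH:3]1[OH:5]`. A carbon-carbon bond forms, a hydrogen-oxygen bond forms, a carbon-carbon bond breaks, a hydrogen-nitrogen bond breaks, a carbon-nitrogen single bond becomes a double bond and a carbon-oxygen double bond becomes a single bond: this step and the other members of its class, steps that start from one molecule, taken from a public data set and computed anew, share this pattern of bonds. The sorting looks at the changing bonds and at which of them share an atom, at nothing beyond in the molecule; the members hold up to 10 non-hydrogen atoms. The reactant is one open-chain molecule, an ester of alanine. C4 is the alpha carbon: it bears a methyl group, a hydrogen, the amino nitrogen N1 and the carbonyl carbon C9. N1 carries two hydrogens, one of them H1. C9 is bound to the ester oxygen, and that oxygen is bound to a nitrogen bearing one hydrogen and the formyl carbon C3. C3 bears a hydrogen and is double-bonded to O5. The new bond C9-C3 closes the chain that runs from C9 through the ester oxygen and the nitrogen to C3. C4-C9 breaks, and the one molecule becomes two products. N1-H1 breaks and O5-H1 forms. C4-N1 rises to a double bond and C3-O5 drops to a single bond. One product is the imine `[H]/[N:1]=[CH:4]\C`, in which C4 bears the methyl group and one hydrogen, and N1 bears one hydrogen. The other, `O=[C:9]1ON[CH:3]1[OH:5]`, holds a new four-membered ring of C9, the ester oxygen, the nitrogen and C3, and C3 now bears a hydroxyl group. One level throughout, B3LYP-D3(BJ)/def2-SVP, gas phase, geometries and harmonic frequencies included; in this class one molecule passes through the saddle point; each barrier is taken from the minimum at the reactant end of the path. At absolute zero the vibrations still hold energy, the zero-point energy; its change up to the saddle point corrects the electronic barrier. This step's barrier goes from 60.0 kcal/mol in electronic energy to 57.7 kcal/mol with zero-point energy: by -2.3 kcal/mol. In the 53 steps counted for this class the median correction is -3.3 kcal/mol, four in five from -4.6 kcal/mol to -1.9 kcal/mol; this step's correction lies inside that range. With 3.3 kcal/mol taken off, the electronic barrier met the barrier with zero-point energy within 1.4 kcal/mol in at least four of five counted steps; the same serves for a further step of the class. Tried on this step: 60.0 kcal/mol with 3.3 kcal/mol taken off comes to 56.7 kcal/mol; the calculation gives 57.7 kcal/mol: 1.0 kcal/mol off, inside the margin.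

How often such an estimate holds was counted on some computed cases of the class; for further cases it may hold less often.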